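The ring in which the bonds change takes in five atoms at the saddle point of `CCC/[CH:5]=[S+:8]/[O-:6].C[C:9]#[C:2]Br>>CCC[C@@H:5]1[S:8][O:6][C:9](C)=[C:2]1Br`: C5, S8, O6, C9 and C2. What has to be known comes first, and the drawing supplies some of it. C5 carries the propyl chain and one hydrogen and is doubly bonded to S8, which bears the formal positive charge. O6 is singly bonded to S8 and bears the formal negative charge. In the other molecule, C9 holds the methyl group, C2 holds the bromine atom, and C2-C9 is a triple bond.

The step drawn here, read from left to right, is a 1,3-dipolar cycloaddition of a sulfine (a thiocarbonyl oxide) to an alkyne.

On the right of the arrow the charges are gone and the ring is closed. C5-C2 forms. O6-C9 forms. C5-S8 drops to a single bond. C2-C9 is drawn as a double bond in the product.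

The drawing gives no energies, and a sceptic asks at once where any energy comes from. The saddle point and the minima on both sides were optimised at B3LYP-D3(BJ)/def2-SVP, and every other level named here is a single point on those structures. Two questions stay open. How high is the barrier at the level that produced the structures? And what number does each other level return for the same saddle point?

For a start, what follows is electronic energy at B3LYP-D3(BJ)/def2-SVP in the gas phase wherever nothing else is named, with each barrier counted from the separated molecules. The level of the structures gives a barrier in electronic energy above the separated molecules at B3LYP-D3(BJ)/def2-SVP in the gas phase that comes to 9.7 kcal/mol. One level alone leaves the second question untouched, and each of the others has to be heard in turn. The next single point brings a barrier in electronic energy above the separated molecules at M06-2X/6-31G(d)//B3LYP-D3(BJ)/def2-SVP in the gas phase that comes to 14.0 kcal/mol. Another name on the list yields a barrier in electronic energy above the separated molecules at PBE0-D3(BJ)/def2-TZVP//B3LYP-D3(BJ)/def2-SVP in the gas phase that comes to 16.9 kcal/mol. Two levels remain, sharing one name and differing in basis set. The first of this pair returns a barrier in electronic energy above the separated molecules at ωB97X-D/def2-SVP//B3LYP-D3(BJ)/def2-SVP in the gas phase that comes to 15.6 kcal/mol. Its partner returns a barrier in electronic energy above the separated molecules at ωB97X-D/def2-TZVP//B3LYP-D3(BJ)/def2-SVP in the gas phase that comes to 23.1 kcal/mol.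

What about the two ends of the path? How much energy separates the two sides at each level? The level of the structures gives a reaction energy in electronic energy between the separate, relaxed molecules of the two sides at B3LYP-D3(BJ)/def2-SVP in the gas phase that comes to -70.7 kcal/mol. Next comes a reaction energy in electronic energy between the separate, relaxed molecules of the two sides at M06-2X/6-31G(d)//B3LYP-D3(BJ)/def2-SVP in the gas phase that comes to -74.5 kcal/mol. Then stands a reaction energy in electronic energy between the separate, relaxed molecules of the two sides at PBE0-D3(BJ)/def2-TZVP//B3LYP-D3(BJ)/def2-SVP in the gas phase that comes to -60.2 kcal/mol. The pair closes the list, first with a reaction energy in electronic energy between the separate, relaxed molecules of the two sides at ωB97X-D/def2-SVP//B3LYP-D3(BJ)/def2-SVP in the gas phase that comes to -74.1 kcal/mol. Its partner gives a reaction energy in electronic energy between the separate, relaxed molecules of the two sides at ωB97X-D/def2-TZVP//B3LYP-D3(BJ)/def2-SVP in the gas phase that comes to -55.6 kcal/mol.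

One question is left for the saddle point: how wide is the gap between each level and the level of the structures? Taking the levels in the same order, in electronic energy in the gas phase, the change from B3LYP-D3(BJ)/def2-SVP to M06-2X/6-31G(d)//B3LYP-D3(BJ)/def2-SVP raises the barrier, counted from the separated molecules, by 4.3 kcal/mol. Next, in electronic energy in the gas phase, the change from B3LYP-D3(BJ)/def2-SVP to PBE0-D3(BJ)/def2-TZVP//B3LYP-D3(BJ)/def2-SVP raises the barrier, counted from the separated molecules, by 7.2 kcal/mol. Then, in electronic energy in the gas phase, the change from B3LYP-D3(BJ)/def2-SVP to ωB97X-D/def2-SVP//B3LYP-D3(BJ)/def2-SVP raises the barrier, counted from the separated molecules, by 5.9 kcal/mol. Last, in electronic energy in the gas phase, the change from B3LYP-D3(BJ)/def2-SVP to ωB97X-D/def2-TZVP//B3LYP-D3(BJ)/def2-SVP raises the barrier, counted from the separated molecules, by 13.5 kcal/mol.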